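The question is how high the barrier of the step `C(=C\C[C@]1(C2c3ccccc3CC=2)[C@@H]([OH:9])c2ccccc2C1)/CC.c1[n+:7]([C:5](=O)C)ccc(N(C)C)c1.CC(C)C([O-:8])=O>>c1c2c(ccc1)C(=CC2)[C@@]1(C/C=C/CC)[C@@H]([O:9][C:5](C)=O)c2c(C1)cccc2.CC(C(=O)[OH:8])C.[n:7]1ccc(N(C)C)cc1` is and how long O9-C5 and H9-O8 are at its transition state.

The forecaster pictured the reactants in the gas phase as a tight ion pair. It reasoned that this strongly stabilised pair would have to reorganise some of its electrostatic attraction before reaction. The forecaster argued that the acylpyridinium should be a very strong electrophile. It also reasoned that the carboxylate would make O9 far more nucleophilic. The forecaster expected charge neutralisation to give a strong driving force and to keep the barrier down. The dimethylamino group should make the acyl carbon somewhat less electrophilic and should raise the barrier a little. The forecaster expected the neighbouring quaternary carbon to hinder approach to C5 and to add to the barrier. The small acetyl group and the pinned-back ring should limit that penalty.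

The forecaster reasoned that O9-C5 should be longer than a finished bond at the transition state. It expected the carbonyl carbon to be pyramidalised towards a tetrahedral arrangement. It argued that deprotonation should run ahead of or alongside this bonding because an alcohol should only become a good nucleophile as it loses its proton. A carboxylate in the gas phase should be a strong base. The forecaster concluded that H9 should lie mostly on O8. The forecaster saw the structures, the changing bonds, the method and what was asked, but no number.

The change drawn is an acyl transfer from an acyl pyridinium ion to an alcohol, with a carboxylate taking the proton. Energies and geometries come from OrbMol v2, which is a neural network potential. The potential aims to copy ωB97M-V with def2-TZVPD. Electronic energies were corrected by a small network taught on like steps at the potential's target DFT level. Barriers are counted from the path's first minimum, in gas-phase electronic energy; in that minimum the molecules lie together as a single complex.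

The height of the step comes out as a barrier of 11.7 kcal/mol. The blind guess of 11.0 kcal/mol for the barrier came out 0.7 kcal/mol too low. The step as a whole carries an energy change of -11.2 kcal/mol between the path's two minima, with the products together as one complex. Just one starting arrangement and conformer of the partners was followed.

Now the geometry, beginning with the bonds that break. The optimised structure on the left of the equation has a C5-N7 separation of 1.46 Å at the reactant end of the path and O9-H9 at 1.01 Å at the start of the path. The saddle point has C5-N7 of length 1.55 Å at the saddle and O9-H9 at 1.45 Å in the transition structure. GFN2-xTB provided the bond orders, of Wiberg's kind. The same two bonds carry C5-N7 with a bond order of 0.78 at the saddle and O9-H9 with a bond order of 0.18.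

Next comes the new carbon-oxygen bond. The product has O9-C5 measuring 1.36 Å at the end of the path, and the saddle point has an O9-C5 length of 1.82 Å at the saddle. The forecast of 1.70 Å for O9-C5 was 0.12 Å too short. Its strength there appears as O9-C5 with a bond order of 0.46.

The remaining bond is the one that H9 makes to the carboxylate. The saddle point carries H9-O8 with a bond order of 0.65. The product has an H9-O8 distance of 0.99 Å at the path's product end, and the computed saddle point has H9-O8 of length 1.06 Å at the saddle point. The guess of 1.12 Å for H9-O8 was 0.06 Å too long. Zero-point energy is left out of the electronic energies, and a hydrogen moves in this step. At the end of this path the pyridine has left the carbon; a shallow tetrahedral adduct on the way is not ruled out at the reference level.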